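Which groups sit on or next to the reacting atoms? The step as drawn is `C[Si](C)(C)O[C:2]1=[CH:6][CH2:3][S:9](=O)(=O)[C@@H:5]1C>>C[Si](C)(C)O/[C:2](=[CH:5]/C)[CH:6]=[CH2:3].O=[S:9]=O`. C2 carries an oxygen, and that oxygen carries a trimethylsilyl group, with three methyl groups on silicon. C5 carries a methyl group and one hydrogen. C6 carries one hydrogen and C3 two hydrogens. S9 carries two oxygens, each joined to it by a double bond.

What is the starting molecule? The reactant `C[C@@H:5]1[C:2](O[Si](C)(C)C)=[CH:6][CH2:3][S:9]1(=O)=O` has a ring of five atoms, four carbons and one sulfur. Going round the ring, the atoms run C2, C6, C3, S9, C5 and back to C2. The one carbon-carbon double bond of the ring lies between C2 and C6. S9 is flanked by C3 and C5, and C5 is the one stereocentre drawn in the molecule.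

What stands on the right of the arrow? There are two products, the diene `C=C/C(=C\C)O[Si](C)(C)C` and `O=S=O`.

As drawn, from left to right, this step is a cheletropic loss of sulfur dioxide from a 3-sulfolene to a diene.

Which bonds break? C5-S9 breaks and C3-S9 breaks. These are the two bonds that tie S9 to the ring carbons, and S9 leaves with its two oxygens. No bond forms between atoms that are unbonded in the reactant.

Which bonds change their order among the carbons? C5-C2 rises to a double bond. C6-C3 rises to a double bond. C2-C6 drops to a single bond. The four carbons thus end as an open chain, C5, C2, C6, C3, with a double bond at each end of it and a single bond in the middle.

Where do the groups stand in the diene? The trimethylsilyloxy group stays on C2, an inner carbon of the chain. C6, the other inner carbon, bears one hydrogen. C5 is one end of the chain and keeps its methyl group and its hydrogen. C3 is the other end, a methylene end.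

How do the two breaking bonds differ as drawn? C5-S9 runs to a carbon that bears a methyl group and stands next to the oxygen-bearing C2. C3-S9 runs to a carbon that bears two hydrogens and stands next to C6.

Energies are electronic, at B3LYP-D3(BJ)/def2-SVP in the gas phase, counted from the minimum at the reactant end of the path; how far a bond has come means the share made of its change in Wiberg bond order between the path's two ends.

This step's barrier is 18.8 kcal/mol and its reaction energy +0.5 kcal/mol.

The saddle point in numbers: C5-S9 2.10 Å (bond order 0.50) and C3-S9 2.46 Å (bond order 0.28).

The 408 steps of its class, computed alike, have a median of 54% for how far the two breaking bonds have come at the saddle point, and eight of ten lie between 50% and 58%; here it is 50% on the mean: this step lies at the lower edge of that span, within a point of its end.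

Of these steps the half with a reaction energy of +1.1 kcal/mol or under has its saddle points at a median of 54%, the other half at 55%: within a point of each other: in this class the two halves do not part; this step is of the half with the lower reaction energies.

Beside two other classes computed alike, from the most downhill on, each with its median reaction energy and the median of how far the bonds have come at its saddle points: 149 steps of the kind a 1,3-dipolar cycloaddition of a nitrile imine to an alkyne: -107.9 kcal/mol, 15%; 43 steps of the kind a 4 pi electrocyclic ring closure of a pentadienyl cation: -19.5 kcal/mol, 29%; this step's own class, 408 steps: +1.1 kcal/mol, 54%.

On a next step of this step's class allow for 4 points to either side of the class's median: eight of ten or more of its steps lie within that. On the same geometries the more reliable ωB97M-V/def2-TZVP gives this step a barrier of 35.0 kcal/mol and a reaction energy of +15.8 kcal/mol. At ωB97M-V/def2-TZVP the median reaction energy for this step's class would be about +14 kcal/mol in place of +1.1 kcal/mol.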